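What has to be made and broken in this step, `CC(=O)Oc1ccc[c:2](-[c:8]2[n:7][o:4][c:3](=O)[o:6]2)c1>>CC(=O)Oc1ccc[c:2]([N:7]=[C:8]=[O:6])c1.O=[C:3]=[O:4]`, and what does each labelled atom bear at the end?

The step drawn here, read from left to right, is a loss of carbon dioxide from a dioxazolone to an isocyanate (the Lossen type).

One bond has to be made, C2-N7, and three have to be broken: C2-C8, N7-O4 and C3-O6. Two further bonds stay in place and change their order: C8-O6 rises to a double bond, and O4-C3 rises to a double bond.

Take the reactant part by part. It holds two rings, joined through C2-C8. One is a benzene ring, and C2 is one of its six carbons. The other is the dioxazolone ring, which has five atoms: C8, N7, O4, C3 and O6. C8 bears the benzene ring and is joined to N7 and O6 within the ring. N7 stands between C8 and O4, and it carries no substituent. C3 stands between O4 and O6, and it also carries a carbonyl oxygen outside the ring; that oxygen has no label, and it stays on C3 throughout. Both ring oxygens are therefore bonded to C3, and O6 is the one that also touches C8.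

The benzene ring carries one other group, an acetate ester attached through its oxygen. One ring carbon lies between C2 and the carbon bearing that oxygen, and the other ring positions hold hydrogen. This ester group has no labelled atom, and it is drawn unchanged on both sides of the arrow. No atom on either side carries a formal charge.

What is new in the products is this. The five-membered ring is gone. In `CC(=O)Oc1ccc[c:2]([N:7]=[C:8]=[O:6])c1`, C2 bears N7 in place of C8, and N7, C8 and O6 make up the isocyanate group, with O6 now a terminal oxygen on C8. In `O=[C:3]=[O:4]`, C3 holds O4 and the carbonyl oxygen as a separate molecule of carbon dioxide.

B3LYP-D3(BJ)/def2-SVP, gas phase, for energies, geometries and harmonic frequencies alike; in this class one molecule passes through the saddle point, and both barriers count from the reactant at its lowest located minimum. Zero-point energy is what a molecule's vibrations keep at absolute zero; a barrier takes in its change from starting point to saddle point. A correction of -3.3 kcal/mol leads from 42.3 kcal/mol in electronic energy to 39.0 kcal/mol with zero-point energy. In the 233 reactions counted for this class the median correction is -3.2 kcal/mol, four in five from -3.3 kcal/mol to -3.0 kcal/mol. For a further reaction of the class: its electronic barrier less 3.2 kcal/mol, margin 0.2 kcal/mol: enough in at least four of five counted reactions. 42.3 kcal/mol less 3.2 kcal/mol leaves 39.1 kcal/mol; computed: 39.0 kcal/mol; the gap, 0.1 kcal/mol, lies inside the margin.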